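`C[C@H:9]1[O:5][CH:3]=[C:8]1Cl`

The bonds to settle are O5-C9, O5-C3, C8-C9 and C3-C8, in the reaction `C[C@H:9]1[O:5][CH:3]=[C:8]1Cl>>C/[CH:9]=[C:8](\Cl)[CH:3]=[O:5]`. The step drawn here, read from left to right, is a four-electron ring opening of a 2H-oxete.

What is the reactant? It is a four-membered ring made of C9, O5, C3 and C8, with one double bond, between C3 and C8. O5 is the one ring atom that is not carbon, and it is joined by single bonds to C3 and C9.

What sits at the ring atoms? C9 bears the methyl group and a hydrogen, and it is a stereocentre with its configuration drawn. C8 bears the chlorine and is joined to C9 by a single bond. C3 bears one hydrogen. O5 bears nothing beyond its two ring bonds. Each of these groups stays on its own atom through the step as drawn.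

Which bonds are broken, and which are made? O5-C9 breaks, and it is the one bond that does. No two atoms that stand apart in the reactant become bonded, so the step forms no bond between new partners. The other three bonds keep their atoms and change their order: O5-C3 rises to a double bond, C8-C9 rises to a double bond, and C3-C8 drops to a single bond.

What is new in the product? The ring is gone, and an open chain stands in its place. It has an aldehyde at C3 and a new alkene between C8 and C9, with the chlorine and the methyl group drawn cis across it. C9 is no longer a stereocentre.

On geometries from B3LYP-D3(BJ)/def2-SVP throughout: electronic energies in the gas phase, with barriers from the reactant at its lowest located minimum. Between B3LYP-D3(BJ)/def2-SVP and ωB97M-V/def2-TZVP this step's barrier moves by +3.2 kcal/mol: from 23.3 kcal/mol to 26.5 kcal/mol. For that change the class's median is +3.3 kcal/mol over 206 steps computed alike; eight of ten lie between +2.5 kcal/mol and +4.7 kcal/mol; this step lies inside that span. The barrier at B3LYP-D3(BJ)/def2-SVP with the class's median added came within 1.4 kcal/mol of the barrier at ωB97M-V/def2-TZVP in eight of ten or more of these steps: allow for as much on a next step of the class. This step's own sum, 26.6 kcal/mol, misses its barrier at ωB97M-V/def2-TZVP by 0.1 kcal/mol: within the allowance.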